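The forecaster judged the ketene carbon to be the strongly electrophilic spot in these structures. I write the step down: `COc1ccc([C:8](=[O:1])[CH:10]=[C:4]=[O:5])cc1.[CH2:6]=[O:9]>>COc1ccc([C:8]2=[CH:10][C:4](=[O:5])[O:9][CH2:6][O:1]2)cc1`. As drawn, from left to right, this step is a [4+2] cycloaddition of an alpha-oxoketene with a carbonyl compound to a 1,3-dioxin-4-one. Partner A is `COc1ccc([C:8](=[O:1])[CH:10]=[C:4]=[O:5])cc1`, which bears O1, C4, O5, C8 and C10, and partner B is `[CH2:6]=[O:9]`, which bears C6 and O9.

I read the drawing now. The product holds a six-membered ring. Two bonds must form, O1-C6 and C4-O9. O1 and C4 are the atoms of partner A that take up these new bonds. C6 and O9 are the atoms of partner B that do so. C8-C10 rises to a double bond. O1-C8 drops to a single bond. C10-C4 drops to a single bond. C6-O9 drops to a single bond. The ring with the methoxy group stands on C8.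

The forecaster reasoned that C4 and the lone pairs of O1 would both work in the plane of the cumulene. Both new bonds should then form without the usual twisting of orbitals out of that plane. The forecaster expected the attack of O9 on C4 to be the first and stronger contact. C4-O9 should then be fairly short at the transition state. The forecaster thought O1-C6 would lag and stay the longer of the two. The forecaster argued that the methoxy group would push electron density toward O1 and help that bond close. The forecaster reasoned that formaldehyde would slow neither bond. The forecaster concluded that a stable ring and a strongly exothermic change would place the transition state early. Little deformation of either fragment should be needed. The barrier above the complex should be low.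

Now the calculation. I begin with the frontier orbitals. The gap from the HOMO of partner A to the LUMO of partner B at B3LYP-D3(BJ)/def2-SVP, 5.2 eV, is smaller than the gap from the HOMO of partner B to the LUMO of partner A at B3LYP-D3(BJ)/def2-SVP, 5.8 eV. Then I go to the saddle point. It carries a single imaginary frequency of 152i cm-1.

I need an energy scale next. What follows is enthalpy at ωB97M-V/def2-TZVP on geometries from B3LYP-D3(BJ)/def2-SVP in the gas phase wherever nothing else is named, with each barrier counted from the complex of the two partners. I take the two ends of the path and find a reaction energy in enthalpy between the minima at the two ends of the path at ωB97M-V/def2-TZVP//B3LYP-D3(BJ)/def2-SVP in the gas phase that comes to -26.9 kcal/mol. Now the climb. The calculation gives a 7.9 kcal/mol barrier in enthalpy above the complex of the two partners at ωB97M-V/def2-TZVP//B3LYP-D3(BJ)/def2-SVP in the gas phase. The blind forecast of 13.0 kcal/mol for the barrier in enthalpy above the complex of the two partners at ωB97M-V/def2-TZVP//B3LYP-D3(BJ)/def2-SVP in the gas phase came out 5.1 kcal/mol too high.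

On to the geometry of the saddle point. The optimised structure has O1-C6 measuring 2.18 Å at the transition state. The forecast of 2.10 Å for O1-C6 came out 0.08 Å too short, which counts as a hit. I turn to the other new contact. Here I find C4-O9 measuring 2.19 Å. The forecast of 1.80 Å for C4-O9 came out 0.39 Å too short. O1-C6 at the transition state, 2.18 Å, and C4-O9, 2.19 Å, are about the same. For scale, I look at the finished ring, with O1-C6 measuring 1.42 Å at the product end of the path and C4-O9 measuring 1.39 Å.

Next I want the electrons. Charges are IAO charges and bond orders are Wiberg bond orders in the IAO basis, at B3LYP-D3(BJ)/def2-SVP. The new contacts carry a bond order of 0.17 for O1-C6 at the transition state and a bond order of 0.15 for C4-O9. Inside partner A I see a bond order of 1.15 for C8-C10, a bond order of 1.62 for O1-C8 and a bond order of 1.51 for C10-C4. The remaining pair stands at a bond order of 1.77 for C6-O9 and a bond order of 2.07 for C4-O5.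

I compare the two new bonds. The saddle point has a synchronicity of 1.00 at the transition state. At the transition state, O1-C6 and C4-O9 are about equally far along. The motion tells its own story. O1-C6 makes up 28% of the stretching of the two forming bonds in the imaginary mode. C4-O9 makes up 72% of the stretching of the two forming bonds in the imaginary mode.

How far along is the whole event? On average the two forming bonds stand at 15% of their change in bond order at the transition state. Now the place on the path. The blind forecast that the transition state would be early holds: the transition state is early.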